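Student: Which number is the barrier of this step, when one saddle point can be quoted as so many?

Tutor: Two bonds have to be made in `Cl[C:5]([CH:1]=[CH2:4])=[CH2:6].Brc1ccc(C[CH:8]=[O:9])cc1>>Cl[C:5]1=[CH:1][CH2:4][O:9][C@H:8](Cc2ccc(Br)cc2)[CH2:6]1`: C6-C8 and C4-O9. C8-O9, C6-C5 and C1-C4 each drop to a single bond, and C5-C1 rises to a double bond. The product `Cl[C:5]1=[CH:1][CH2:4][O:9][C@H:8](Cc2ccc(Br)cc2)[CH2:6]1` is a six-membered ring holding O9, with the chlorine on C5 and the bromobenzyl group on C8. At the saddle point the reacting atoms form a ring of six atoms, and the shape is endo. As drawn, from left to right, this step is a hetero-Diels-Alder reaction of a diene with a heterodienophile. How high is the climb to that saddle point? What happens to the number when the kind of energy, the level or the medium changes?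

Fix one convention to start from: unless something else is named, barriers are counted from the separated molecules and given in electronic energy, in the gas phase, at ωB97M-V/def2-TZVP//B3LYP-D3(BJ)/def2-SVP. On that footing the step has a 24.0 kcal/mol barrier at ωB97M-V/def2-TZVP//B3LYP-D3(BJ)/def2-SVP in the gas phase, in electronic energy, above the separated molecules. Zero-point energy brings us to a 26.2 kcal/mol barrier at ωB97M-V/def2-TZVP//B3LYP-D3(BJ)/def2-SVP in the gas phase, in electronic energy with zero-point energy, above the separated molecules. Next comes a 25.3 kcal/mol barrier at ωB97M-V/def2-TZVP//B3LYP-D3(BJ)/def2-SVP in the gas phase, in enthalpy, above the separated molecules. Free energy then stands at a 40.2 kcal/mol barrier at ωB97M-V/def2-TZVP//B3LYP-D3(BJ)/def2-SVP in the gas phase, in free energy (harmonic, 1 atm), above the separated molecules. With its own treatment of the low modes, the free energy comes to a 41.0 kcal/mol barrier at ωB97M-V/def2-TZVP//B3LYP-D3(BJ)/def2-SVP in the gas phase, in free energy (low modes after Grimme, 1 atm), above the separated molecules. The standard state is the reference concentration at which each dissolved species is taken to be present when its free energy is quoted. With the molar standard state come a 38.3 kcal/mol barrier at ωB97M-V/def2-TZVP//B3LYP-D3(BJ)/def2-SVP in the gas phase, in free energy (harmonic, 1 M), above the separated molecules and a 39.1 kcal/mol barrier at ωB97M-V/def2-TZVP//B3LYP-D3(BJ)/def2-SVP in the gas phase, in free energy (low modes after Grimme, 1 M), above the separated molecules.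

Now keep the geometries and change the level. The barrier in electronic energy above the separated molecules in the gas phase, always with the saddle point and the minima on both sides as optimised at B3LYP-D3(BJ)/def2-SVP, comes to 16.9 kcal/mol at B3LYP-D3(BJ)/def2-SVP, 28.1 kcal/mol at B3LYP/6-31G(d), 16.4 kcal/mol at B3LYP-D3(BJ)/6-31G(d), 20.2 kcal/mol at M06-2X/6-31G(d) and 24.0 kcal/mol at ωB97M-V/def2-TZVP. Three of those levels share a basis set, and each can be read against the level of the geometry. Set against B3LYP-D3(BJ)/def2-SVP, B3LYP/6-31G(d)//B3LYP-D3(BJ)/def2-SVP raises the barrier, counted from the separated molecules, by 11.2 kcal/mol; both barriers are in electronic energy in the gas phase. Next, set against B3LYP-D3(BJ)/def2-SVP, B3LYP-D3(BJ)/6-31G(d)//B3LYP-D3(BJ)/def2-SVP moves the barrier, counted from the separated molecules, by 0.5 kcal/mol: the two values count as about the same; both barriers are in electronic energy in the gas phase. Last, set against B3LYP-D3(BJ)/def2-SVP, M06-2X/6-31G(d)//B3LYP-D3(BJ)/def2-SVP raises the barrier, counted from the separated molecules, by 3.3 kcal/mol; both barriers are in electronic energy in the gas phase.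

What remains is the medium, taken up here through continuum models. The barrier, counted from the separated molecules, rises by 2.9 kcal/mol on the way from the gas phase into a conductor-like polarizable continuum model of acetonitrile, at B3LYP-D3(BJ)/def2-SVP, in electronic energy, and the barrier, counted from the separated molecules, rises by 2.4 kcal/mol on the way from the gas phase into the SMD (solvation model based on density) continuum model of acetonitrile, at B3LYP-D3(BJ)/def2-SVP, in electronic energy. For the other solvent, the barrier, counted from the separated molecules, rises by 1.5 kcal/mol on the way from the gas phase into a conductor-like polarizable continuum model of toluene, at B3LYP-D3(BJ)/def2-SVP, in electronic energy, and the barrier, counted from the separated molecules, rises by 1.4 kcal/mol on the way from the gas phase into the SMD (solvation model based on density) continuum model of toluene, at B3LYP-D3(BJ)/def2-SVP, in electronic energy.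

Where does the step lead? The step has a -19.8 kcal/mol reaction energy at B3LYP-D3(BJ)/def2-SVP in the gas phase, in electronic energy, between the minima at the two ends of the path. The path ends with a -21.6 kcal/mol reaction energy at ωB97M-V/def2-TZVP//B3LYP-D3(BJ)/def2-SVP in the gas phase, in electronic energy, between the minima at the two ends of the path.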